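What changes in this ring closure when the ethoxy group on the alkyne is swapped for a 4-nitrophenyl group?

Let us begin with what the drawing gives us. The ethoxy member is `C[C:3]#[N+:9][CH2-:2].CCO[C:5]#[CH:4]>>CCO[C:5]1=[CH:4][C:3](C)=[N:9][CH2:2]1`. In `C[C:3]#[N+:9][CH2-:2]` the methylene end C2 carries the formal negative charge, N9 carries the formal positive charge, and C3 bears a methyl group. In `CCO[C:5]#[CH:4]` the terminal carbon C4 bears a hydrogen, and C5 bears the oxygen of the ethoxy group. Two bonds form, C3-C4 and C2-C5. The product `CCOC1=CC(C)=NC1` holds a five-membered ring.

Now make the one change. The 4-nitrophenyl member is `C[C:3]#[N+:9][CH2-:2].O=[N+]([O-])c1ccc([C:5]#[CH:4])cc1>>C[C:3]1=[N:9][CH2:2][C:5](c2ccc([N+](=O)[O-])cc2)=[CH:4]1`, with `O=[N+]([O-])c1ccc([C:5]#[CH:4])cc1` as its alkyne. The group that differs sits directly on C5, an atom that receives one of the new bonds, and the other partner is the same in both reactions.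

Before any number, here is what a forecaster expected from the structures alone. The forecaster reasoned that the partner with the formal charges would act as a strong nucleophile through C2, probably a mistaken choice of end, since such a nitrile ylide is usually more nucleophilic at the nitrile carbon, C3. The forecaster argued that the barrier would depend on how well the alkyne could accept electron density. It reasoned that the nitro group would pull density out of the ring and the triple bond. It thought that the oxygen of the ethoxy group would push density into the triple bond and that this alkyne would be a reluctant partner. The forecaster expected the 4-nitrophenyl member to have the lower barrier and guessed a definite size for the gap.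

Unless something else is named, barriers are counted from the separated molecules and given in electronic energy, in the gas phase, at ωB97M-V/def2-TZVP//B3LYP-D3(BJ)/def2-SVP. On the order of the two members, the blind forecast that the 4-nitrophenyl member would have the lower barrier holds: the barrier in electronic energy above the separated molecules at ωB97M-V/def2-TZVP//B3LYP-D3(BJ)/def2-SVP in the gas phase for the ethoxy member, 8.2 kcal/mol, is higher than that for the 4-nitrophenyl member, 5.8 kcal/mol. The barrier in electronic energy above the separated molecules at ωB97M-V/def2-TZVP//B3LYP-D3(BJ)/def2-SVP in the gas phase of the ethoxy member lies 2.4 kcal/mol above that of the 4-nitrophenyl member. The blind forecast of 5.0 kcal/mol for the gap by which the 4-nitrophenyl member would lie below the other, both barriers taken in electronic energy above the separated molecules at ωB97M-V/def2-TZVP//B3LYP-D3(BJ)/def2-SVP in the gas phase, came out 2.6 kcal/mol too large. One further pair of barriers stands beside these. The barrier in electronic energy above the separated molecules at B3LYP-D3(BJ)/def2-SVP in the gas phase for the ethoxy member, 6.2 kcal/mol, is higher than that for the 4-nitrophenyl member, 1.1 kcal/mol.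

Now the transition states, taking each new bond on its own. The varied group stands on C5, and the bond to look at now is C2-C5. C2-C5 at the transition state of the ethoxy member, 2.40 Å, is shorter than that bond at the transition state of the 4-nitrophenyl member, 2.79 Å. Bond orders are Wiberg bond orders in the IAO basis, at B3LYP-D3(BJ)/def2-SVP. In bond order, the share of its change in bond order that C2-C5 has made at the transition state of the ethoxy member, 20%, is larger than that at the transition state of the 4-nitrophenyl member, 11%.

The other new bond is C3-C4, which ends on C4, the carbon bearing the hydrogen. C3-C4 at the transition state of the 4-nitrophenyl member, 2.32 Å, is shorter than that bond at the transition state of the ethoxy member, 2.60 Å. In bond order, the share of its change in bond order that C3-C4 has made at the transition state of the 4-nitrophenyl member, 21%, is larger than that at the transition state of the ethoxy member, 15%.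

Inside each member, the two distances can be set side by side. For the ethoxy member, C2-C5 at the transition state of the ethoxy member, 2.40 Å, is shorter than C3-C4, 2.60 Å, and at the transition state of the ethoxy member, C2-C5 and C3-C4 are about equally far along. For the 4-nitrophenyl member, C3-C4 at the transition state of the 4-nitrophenyl member, 2.32 Å, is shorter than C2-C5, 2.79 Å. The transition state is early in both members.

Where does each step end? The reaction energy in electronic energy between the separate, relaxed molecules of the two sides at ωB97M-V/def2-TZVP//B3LYP-D3(BJ)/def2-SVP in the gas phase for the 4-nitrophenyl member, -98.0 kcal/mol, is higher than that for the ethoxy member, -108.5 kcal/mol.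

Does the C3-C4 distance at the transition state go along with the barrier in this pair?

In this pair the lower barrier in electronic energy above the separated molecules at ωB97M-V/def2-TZVP//B3LYP-D3(BJ)/def2-SVP in the gas phase goes with the shorter C3-C4 distance at the transition state.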